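Let us start with what the forecaster could see, and what not. It had the two drawn structures, the list of bonds that change, and the method to be used. It had no geometry of the saddle point, no energy, no bond order. On the board the reactant is `C[C:8](N)([CH2:1]O)[CH2:7][O:3]N` and the product is `C[C:8](N)([O:3]N)[CH2:7][CH2:1]O`.

We read the drawing ourselves. C8 is the quaternary carbon: it carries a methyl group, an amino group, the hydroxymethyl carbon C1 and the methylene carbon C7. C7 carries the aminooxy oxygen O3. In the product the two groups have changed places. C8-C1 breaks and C7-C1 forms. C7-O3 breaks and C8-O3 forms. The link between C8 and C7 is drawn the same on both sides, and the reacting atoms C8, C7, C1 and O3 make up a ring of four atoms at the transition state.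

Now the reasoning from the structures alone. The forecaster pictured a double shift in a single motion, with C1 and O3 each bridging the two skeletal carbons. The forecaster reasoned that each migrating atom would have to bind two centres at once. It reasoned that such an exchange of two saturated groups should be costly. The forecaster thought the amino group on C8 could steady some positive character there as the bond to C1 stretches. It thought the aminooxy group would leave with some ease, so the cost should come out below that of a pure hydrocarbon case. The barrier was still expected to lie above that of ordinary pericyclic steps. The forecaster assumed that the carbon shift and the oxygen shift would differ somewhat, but that each changing bond would stand near the middle of its change at the saddle. From that it guessed stretched lengths for the forming C7-C1 and the breaking C7-O3, and a saddle point expected in the middle of the path.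

We turn to the optimised geometry, bond by bond. In the product the new carbon-carbon bond ends as C7-C1 at 1.53 Å at the product end of the path. On the way there, the saddle point has C7-C1 at 2.11 Å at the transition state. The forecast of 2.15 Å for C7-C1 was 0.04 Å too long, which counts as a hit.

Next the departing oxygen. The starting structure shows C7-O3 at 1.42 Å at the reactant end of the path, and the saddle point shows C7-O3 at 2.10 Å at the transition state. For this distance, the forecast of 1.95 Å for C7-O3 was 0.15 Å too short, which counts as a hit.

The other two sides of the ring complete the geometry: we find C8-C1 at 2.25 Å and C8-O3 at 2.48 Å.

How far has each bond come? A word on the bookkeeping: the bond orders are of Wiberg's kind, in the IAO basis and the charges are IAO charges, at B3LYP-D3(BJ)/def2-SVP. For the two breaking bonds, C8-C1 has made 75% of its change in bond order at the transition state, and C7-O3 has made 75% of its change in bond order. For the two forming bonds, C7-C1 has made 38% of its change in bond order, and C8-O3 has made 5% of its change in bond order. Against the guess that each bond would stand near the middle of its change, the two breaking bonds are further along and C8-O3 falls far short. Over the whole ring, on average the four forming and breaking bonds stand at 48% of their change in bond order. As to where the saddle lies, the blind forecast that the transition state would be central holds: the saddle point is central.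

What remains is the height. Our convention: unless something else is named, an energy here is an electronic energy at ωB97M-V/def2-TZVP on geometries from B3LYP-D3(BJ)/def2-SVP in the gas phase, and a barrier is counted from the minimum at the reactant end of the path. Between the ends, the computed path has a -9.2 kcal/mol reaction energy in electronic energy between the minima at the two ends of the path at ωB97M-V/def2-TZVP//B3LYP-D3(BJ)/def2-SVP in the gas phase. The climb to the four-membered saddle comes out as an 83.3 kcal/mol barrier in electronic energy above the minimum at the reactant end of the path at ωB97M-V/def2-TZVP//B3LYP-D3(BJ)/def2-SVP in the gas phase. The blind forecast of 62.0 kcal/mol for the barrier in electronic energy above the minimum at the reactant end of the path at ωB97M-V/def2-TZVP//B3LYP-D3(BJ)/def2-SVP in the gas phase was 21.3 kcal/mol too low.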